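Let us start with what is drawn on the board. The reactant is `[H]/N=[C:9]([O:6]N)/[C:5](C)=[CH:4]/O`. C9 is an imine carbon: it carries a doubly bonded nitrogen with one hydrogen, and it carries O6, which in turn bears an amino group. C9 is joined to C5, and C5 holds a methyl group and a double bond to C4. C4 has one hydrogen and a hydroxyl group. The product is `C[C:5](=[C:9]=N)[CH:4](O)[O:6]N`, and there O6, still with its amino group, sits on C4 beside the hydroxyl group.

So the bookkeeping is short. C4-O6 forms. C9-O6 breaks. In the drawing C5-C4 drops to a single bond, and C9-C5 rises to a double bond, which leaves C9 with two double bonds, one on each side. The reacting atoms C9, C5, C4 and O6 form a ring of four atoms at the transition state.

What would one expect from the structures alone? The forecaster pictured O6 bridging the two carbons in a single passage, and it expected no intermediate and no hidden second event. The forecaster reasoned that a shift of this kind lacks good cyclic orbital overlap, so the barrier should be high. It thought that the imine nitrogen could feed its lone pair toward C9 as the oxygen leaves, and that the hydroxyl group on C4 would help O6 to attach there. The forecaster argued that the amino group on O6 would make it a poor leaving group, so the barrier was expected to stay considerable. The forecaster judged the product costly to make, so the transition state should come late. The forecaster assumed that the loosening at C9 drives the process, so C9-O6 was expected to change before C4-O6.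

Now we walk along the path. Two conventions go up in the corner of the board. For energies, unless something else is named, an energy here is an electronic energy at B3LYP-D3(BJ)/def2-SVP in the gas phase, and a barrier is counted from the minimum at the reactant end of the path. For the electronic bookkeeping, the charges are IAO charges and the bond orders are of Wiberg's kind, in the IAO basis.

We look at O6 and its two carbon partners near the start of the stretch: at 4% of the stretch of the path in which the bonds change the electronic energy at B3LYP-D3(BJ)/def2-SVP in the gas phase is 41.8 kcal/mol above the minimum at the reactant end of the path, with C4-O6 at 2.29 Å (bond order 0.05), C9-O6 at 1.43 Å (0.90).

Next we ask where the top is. In the calculation, the transition state lies at 48% of the stretch of the path in which the bonds change. Concerning that location, the blind forecast that the transition state would be late does not hold: judged by how far the bond changes have come, the transition state is central.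

How high is the top? The path has a barrier in electronic energy above the minimum at the reactant end of the path at B3LYP-D3(BJ)/def2-SVP in the gas phase that comes to 63.3 kcal/mol. Recomputing the energy on the same geometries yields a barrier in electronic energy above the minimum at the reactant end of the path at ωB97M-V/def2-TZVP//B3LYP-D3(BJ)/def2-SVP in the gas phase that comes to 65.2 kcal/mol. The blind forecast of 40.0 kcal/mol for the barrier in electronic energy above the minimum at the reactant end of the path at B3LYP-D3(BJ)/def2-SVP in the gas phase lies 23.3 kcal/mol under the calculated value.

Beyond the top we look at the same two distances from O6 again: at 73% of the stretch of the path in which the bonds change the electronic energy at B3LYP-D3(BJ)/def2-SVP in the gas phase is 51.7 kcal/mol above the minimum at the reactant end of the path, with C4-O6 at 1.67 Å (bond order 0.72), C9-O6 at 2.00 Å (0.19).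

Do the two oxygen bonds change one by one? The calculation finds that C9-O6 reaches half of its change at 50% of the stretch of the path in which the bonds change, and that C4-O6 reaches half of its change at 50% of that stretch. As for the sequence, the blind forecast that C9-O6 would change before C4-O6 along the path stays open: the calculation does not settle it.

What remains is the outline of the whole path, and there the forecast that the path would run in one stage holds: the path runs in one stage.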